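`C/[C:2](=[CH:8]/[C:9](C(F)(F)F)=[O:6])[O:1][C:7](=O)c1ccccc1F>>C[C:2](/[CH:8]=[C:9](/C(F)(F)F)[O:6][C:7](=O)c1ccccc1F)=[O:1]`

`C/[C:2](=[CH:8]/[C:9](C(F)(F)F)=[O:6])[O:1][C:7](=O)c1cccc([N+](=O)[O-])c1>>C[C:2](/[CH:8]=[C:9](/C(F)(F)F)[O:6][C:7](=O)c1cccc([N+](=O)[O-])c1)=[O:1]`

The two reactions drawn here belong to one class: read from left to right, each is a 1,5-shift of an acyl group between the two oxygens of an enol ester of a 1,3-dicarbonyl compound.

In the 2-fluorophenyl member and the 3-nitrophenyl member alike, the frame is a three-carbon chain: C2 carries a methyl group, C8 carries a hydrogen, and C9 carries a trifluoromethyl group. Each end of the chain holds an oxygen, O1 on C2 and O6 on C9. Each reactant is an enol ester: O1 links C2 to the acyl carbon C7, C8-C2 is drawn as a double bond, and O6 is the carbonyl oxygen of C9. C7 has a doubly bonded oxygen of its own, which takes no part in the drawn change. In both reactions O6-C7 forms and O1-C7 breaks. In the same step C2-O1 rises to a double bond, C9-C8 rises to a double bond, O6-C9 drops to a single bond, and C8-C2 drops to a single bond. The one group that is changed is the aryl group bonded directly to C7, the atom at which the bond to O6 forms and the bond to O1 breaks. In the 2-fluorophenyl member, a fluorine atom stands on the ring carbon adjacent to the ring carbon bonded to C7. In the 3-nitrophenyl member, a nitro group stands on a ring carbon with one ring atom between it and that carbon. Each product is again an enol ester, now with the acyl group on O6, and C2 has become a methyl ketone.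

For either member a barrier is the height above the reactant at its lowest located minimum; one set of geometries, from B3LYP-D3(BJ)/def2-SVP, serves both levels; the numbers compared are electronic energies in the gas phase; a gap is called only where it is larger than 1.0 kcal/mol.

At M06-2X/def2-TZVP the barrier is 18.7 kcal/mol for the 2-fluorophenyl member and 20.1 kcal/mol for the 3-nitrophenyl member; between the two lies a gap of 1.4 kcal/mol, the 2-fluorophenyl member being the lower.

At ωB97M-V/def2-TZVP one finds a barrier of 16.2 kcal/mol for the 2-fluorophenyl member and of 17.6 kcal/mol for the 3-nitrophenyl member; between the two lies a gap of 1.4 kcal/mol, the 2-fluorophenyl member being the lower.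

Between M06-2X/def2-TZVP and ωB97M-V/def2-TZVP the two barriers move by -2.5 kcal/mol (the 2-fluorophenyl member) and -2.5 kcal/mol (the 3-nitrophenyl member): taken as the 3-nitrophenyl member's barrier less the 2-fluorophenyl member's, the gap is +1.4 kcal/mol before the change and after, no move to the tenth.

Over 311 counted pairs, made of 235 reactions of this class, by size, the median move is 2.3 kcal/mol for a barrier and 0.2 kcal/mol for a gap, and eight gaps of ten move by 0.4 kcal/mol or less; the order that is called at M06-2X/def2-TZVP, in 170 pairs, stands at ωB97M-V/def2-TZVP in 158, is turned round in none and is too close to call in 12; the count holds this pair too.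

When a further pair of the class is taken up, the gap at M06-2X/def2-TZVP carries over to ωB97M-V/def2-TZVP as it is, within 0.4 kcal/mol in eight cases of ten; the barriers themselves move at least twice as far: 2.3 kcal/mol in the median against 0.2 kcal/mol; these numbers leave aside how near either level comes to the truth.

This pair's gap moves by 0.0 kcal/mol, within the 0.4 kcal/mol that eight of ten keep; the order of the two holds, with the 2-fluorophenyl member the lower at M06-2X/def2-TZVP as at ωB97M-V/def2-TZVP.

How often such an estimate holds was counted on some computed cases of the class; for further cases it may hold less often.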